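`C=CC[N+:3](=[CH2:1])[O-:2].C=CC[CH:5]=[CH2:8]`

How far along its path does the saddle point of this step lie, and where does it stand among the steps of its class?

The ring of atoms in which the bonds change holds five reacting atoms at the saddle point, C1, N3, O2, C5 and C8, in an endo transition state, and the reaction that assembles them is drawn as `C=CC[N+:3](=[CH2:1])[O-:2].C=CC[CH:5]=[CH2:8]>>C=CC[N:3]1[CH2:1][CH2:8][C@H:5](CC=C)[O:2]1`. The step drawn here, read from left to right, is a 1,3-dipolar cycloaddition of a nitrone to an alkene.

The molecule on the left is the nitrone `C=CC[N+:3](=[CH2:1])[O-:2]`. Its three reacting atoms run C1, N3, O2. C1 is a methylene end, joined to N3 by a double bond and bearing two hydrogens. N3 carries the formal positive charge. O2 carries the formal negative charge and is bonded to N3 alone. The remaining substituent on N3 is an allyl group, attached through its methylene carbon, and the double bond of that group stands outside the reacting atoms.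

Its partner is the diene `C=CC[CH:5]=[CH2:8]`, in which two terminal double bonds are linked through one methylene group. One of these double bonds reacts. C8 is the methylene end of that double bond and bears two hydrogens. C5 bears one hydrogen and an allyl group, attached through its methylene carbon, and this group holds the other double bond of the diene.

Two bonds form in this step. C1-C8 is the new bond between the two methylene ends, and O2-C5 is the new bond between the nitrone oxygen and the substituted alkene carbon. C1-N3 drops to a single bond, and C8-C5 drops to a single bond. N3-O2 is drawn as a single bond on both sides.

The product is `C=CC[C@H:5]1[CH2:8][CH2:1][N:3](CC=C)[O:2]1`, a ring that runs N3, C1, C8, C5, O2 and back to N3. The formal charges on N3 and O2 are gone in this structure. N3 keeps its allyl group. C1 and C8 are now neighbouring methylene groups. C5 bears its hydrogen and its allyl group, and it is drawn as a stereocentre of defined configuration. O2 links C5 to N3. The two remaining double bonds stand at the ends of the two allyl groups, as they do in the reactants.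

Energies are electronic, at B3LYP-D3(BJ)/def2-SVP in the gas phase, counted from the complex of the two partners; how far a bond has come means the share made of its change in Wiberg bond order between the path's two ends. The barrier comes to 12.9 kcal/mol, the reaction energy to -28.2 kcal/mol. At the saddle point C1-C8 measures 2.18 Å (bond order 0.39) and O2-C5 measures 2.17 Å (bond order 0.31). On the mean the two forming bonds have come 37% of their way at the saddle point; the 415 steps of its class computed alike show a median of 39%, eight of ten between 30% and 42%: this step lies inside that span. Halved at the median of their reaction energies, -20.9 kcal/mol, these steps show a median of 37% at the saddle points of the more downhill half and of 41% in the other half: in this class the bonds have come less far at the saddle points of the more downhill steps; this step is of the more downhill half. Three classes computed alike, in the order of their median reaction energies, each with that median and with the median of how far the bonds have come at its saddle points: a 1,3-dipolar cycloaddition of an azimine to an alkyne, 158 steps: -51.5 kcal/mol, 30%; this step's class, 415 steps: -20.9 kcal/mol, 39%; a 1,3-dipolar cycloaddition of nitrous oxide to an alkene, 71 steps: +0.9 kcal/mol, 42%. Eight of ten or more of the steps of this step's class keep within 9 points of its median; allow for as much on a next step of the class; less far the more downhill that next step is. At the more reliable ωB97M-V/def2-TZVP the median reaction energy for the 1,3-dipolar cycloaddition of nitrous oxide to an alkene would be about -5 kcal/mol in place of +0.9 kcal/mol, so over half of the steps counted for it are downhill, not uphill.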